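Let me put the reaction on the board, and you read it with me: `[CH:5]#[N+:6][CH2-:4].CC(=O)c1ccc([C:2]#[C:7]C)cc1>>CC(=O)c1ccc([C:2]2=[C:7](C)[CH2:4][N:6]=[CH:5]2)cc1`. Start on the left with `[CH:5]#[N+:6][CH2-:4]`. You see a chain of three heavy atoms, C5, N6 and C4. C5 carries one hydrogen and is joined to N6 by a triple bond. N6 bears the formal positive charge. C4 is a methylene end with two hydrogens, and it bears the formal negative charge. Now take the second molecule, `C[C:7]#[C:2]c1ccc(C(C)=O)cc1`. Its triple bond, C2-C7, has a different group on each carbon. C7 carries a methyl group. C2 sits directly on a benzene ring, and across that ring, in the para position, stands an acetyl group.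

Read on to the right-hand side, `CC(=O)c1ccc([C:2]2=[C:7](C)[CH2:4][N:6]=[CH:5]2)cc1`, and you find a five-membered ring. Walk round it and you meet C2, C7, C4, N6 and C5, and then C2 again. The methyl group is still on C7 and the benzene ring is still on C2. C4 has kept its two hydrogens and C5 has kept its one. Neither formal charge remains in the drawing. So you can name the new bonds straight from the structures: C5-C2 forms, and C4-C7 forms. C2-C7 and C5-N6, drawn triple on the left, are drawn double on the right.

As drawn, from left to right, this step is a 1,3-dipolar cycloaddition of a nitrile ylide to an alkyne.

You need two conventions for everything that comes next. The level is B3LYP-D3(BJ)/def2-SVP in the gas phase and the energies are given in electronic energy, unless something else is named; a barrier is counted from the complex of the two partners. The bond orders are of Wiberg's kind, in the IAO basis.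

Begin with C5-C2 and C4-C7. 3% into the stretch of the path in which the bonds change, the electronic energy at B3LYP-D3(BJ)/def2-SVP in the gas phase stands at 11.9 kcal/mol above the complex of the two partners; C5-C2 is 2.74 Å long (bond order 0.06), C4-C7 is 2.67 Å long (0.07).

How high is the climb? The calculation gives a 15.4 kcal/mol barrier in electronic energy above the complex of the two partners at B3LYP-D3(BJ)/def2-SVP in the gas phase. Beside it stands a 16.6 kcal/mol barrier in electronic energy above the complex of the two partners at ωB97M-V/def2-TZVP//B3LYP-D3(BJ)/def2-SVP in the gas phase.

Where does the transition state lie? The transition state lies at 26% of the stretch of the path in which the bonds change.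

Is that transition state early or late? Judged by how far the bond changes have come at the transition state, 20% on average (under 40% early, over 60% late), the transition state is early; the per cent of the stretch says where it lies on the way, which is another measure. The path runs in one stage.

How long are C5-C2 and C4-C7 on the far side of the transition state? 76% into the stretch of the path in which the bonds change, the electronic energy at B3LYP-D3(BJ)/def2-SVP in the gas phase stands at 31.4 kcal/mol below the complex of the two partners; C5-C2 is 1.96 Å long (bond order 0.76), C4-C7 is 1.73 Å long (0.89).

At 76% of that stretch the path is not yet at its end: the energy there lies 51.0 kcal/mol above the minimum at the product end of the path. The step carries a reaction energy of -82.4 kcal/mol in electronic energy between the minima at the two ends of the path at B3LYP-D3(BJ)/def2-SVP in the gas phase.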